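What has to happen to the bonds in `Fc1c(F)c(F)c([C:1]#[N+:6][S-:2])c(F)c1F.CS[CH:9]=[CH2:3]>>CS[C@@H:9]1[C:1](c2c(F)c(F)c(F)c(F)c2F)=[N:6][S:2][CH2:3]1`, and how high is the barrier?

Start with the bonds. C1-C9 and S2-C3 have to be made, and neither exists on the left of the arrow. Nothing on the left comes apart entirely: C1-N6 drops from a triple to a double bond, and C9-C3 drops to a single bond. Those four changes are the whole reaction; every other bond stays where it is drawn.

Now look at what each partner brings. The left-hand molecule is a chain of three heavy atoms, C1, N6 and S2, and C1 carries a benzene ring with five fluorines on it. As drawn, N6 bears a formal plus charge and S2 a formal minus charge. The right-hand partner, methyl vinyl sulfide, offers two alkene carbons: C9 is the one joined to the methylthio sulfur and carries one hydrogen, and C3 is the methylene end.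

Then read the connections in the product. The chain's carbon end, C1, is bound to C9, the carbon with the sulfur substituent, and the chain's sulfur end, S2, is bound to C3, the methylene end. So the two ends of the chain have each taken one alkene carbon. The product is a ring of five atoms: three carbons, one nitrogen and one sulfur. Walk round it and you meet C9, C1, N6, S2, C3 and then C9 again. The formal charges are gone from N6 and S2, and the double bond of the ring lies between C1 and N6. The fluorinated ring stays on C1, the methylthio group stays on C9, and C9 now has four different neighbours: hydrogen, the methylthio sulfur, C1 and C3. C3 has become a ring methylene between S2 and C9.

No structure was relaxed in a solvent: each number there rests on single points at the gas-phase geometries and is set against the gas phase; energies are electronic, at B3LYP-D3(BJ)/def2-SVP, the barrier counted from the complex of the two partners; 0.5 kcal/mol or less counts as about the same.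

The calculation finds a barrier of 14.7 kcal/mol in the gas phase for this step.

In the conductor-like model acetonitrile raises the barrier by 0.8 kcal/mol and toluene raises it by 0.4 kcal/mol: the second counts as about the same as in the gas phase.

In SMD acetonitrile raises the barrier by 0.9 kcal/mol and toluene raises it by 0.5 kcal/mol: the second counts as about the same as in the gas phase.

Which of the two continuum models is used, the conductor-like one or SMD, moves the barrier by no more than 0.5 kcal/mol for either solvent.

By charge is meant the IAO charge.

The labelled atoms are, as drawn, C1, N6 and S2 of the chain and C9 and C3 of the alkene, and at them C1-C9 and S2-C3 form, C1-N6 drops to a double bond and C9-C3 drops to a single bond.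

At the transition state the labelled atoms bear about as much charge, signs aside, as at the reactant end of the path.

In every 100 steps computed alike whose labelled atoms bear about as much charge, signs aside, at the transition state, acetonitrile in the conductor-like model lowers the barrier in 46, raises it in 18 and leaves it about the same in 36: this step belongs to the 18 with the higher barrier; in SMD acetonitrile raises this step's barrier.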